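Which groups sit on the reacting atoms of this step, `COB(OC)[C@@H]1[C@@H](C)[C@@H:9]2[CH:4]=[N:6][C@H:1]1[N:7]=[N:5]2>>COB(OC)[C@@H]1[C@@H](C)[CH:9]=[CH:4][N:6]=[CH:1]1.[N:5]#[N:7]`? C1 carries N7, the ring nitrogen N6 and the carbon with the dimethoxyboryl group. C9 carries N5, C4 and the carbon with the methyl group. The double bond between N5 and N7 bridges C9 and C1, and C4 is joined to N6 by a double bond. Two bonds must break, C9-N5 and N7-C1. As drawn, from left to right, this step is a retro-Diels-Alder loss of dinitrogen from the bicyclic adduct of an azine and an alkene. Read from the drawing alone, C9-C4 rises to a double bond, C1-N6 rises to a double bond, N6-C4 drops to a single bond and N5-N7 rises to a triple bond.

The forecaster reasoned that the stability of dinitrogen and the conjugation of the remaining ring should ease the barrier, and that the imine already in place should ease it further. It reasoned that a deficit of electrons at C1 would find help from the lone pair on N6. The forecaster expected no such help at C9. It concluded that N7-C1 should lead and C9-N5 should follow. It pictured both bonds breaking in one concerted event through a single transition state. It judged that this transition state should lie roughly midway between the two ends.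

For the numbers, the level is B3LYP-D3(BJ)/def2-SVP in the gas phase and the energies are given in electronic energy, unless something else is named; a barrier is counted from the minimum at the reactant end of the path. The charges are IAO charges and the bond orders are of Wiberg's kind, in the IAO basis.

How many stages does the path run in? The blind forecast that the path would run in one stage holds: the path runs in one stage.

Where on the path does the highest point stand? The transition state lies at 28% of the stretch of the path in which the bonds change.

How high is that point? The climb appears as a barrier in electronic energy above the minimum at the reactant end of the path at ωB97M-V/def2-TZVP//B3LYP-D3(BJ)/def2-SVP in the gas phase that comes to 12.1 kcal/mol. Beside it stands a barrier in electronic energy above the minimum at the reactant end of the path at B3LYP-D3(BJ)/def2-SVP in the gas phase that comes to 8.5 kcal/mol. The blind forecast of 25.0 kcal/mol for the barrier in electronic energy above the minimum at the reactant end of the path at B3LYP-D3(BJ)/def2-SVP in the gas phase came out 16.5 kcal/mol too high.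

How far have the bonds come at that point? The blind forecast that the transition state would be central holds: judged by how far the bond changes have come at the transition state, 40% on average (under 40% early, over 60% late), the transition state is central; the per cent of the stretch says where it lies on the way, which is another measure.

Does N7-C1 change ahead of C9-N5, or do the two move in step? The blind forecast that N7-C1 would change before C9-N5 along the path does not hold: along the path C9-N5 and N7-C1 change together.

Where does each bond reach its midpoint? C9-N5 is half changed at 33% of the stretch of the path in which the bonds change, and N7-C1 is half changed at 35% of that stretch.

What remains of C9-N5 and N7-C1 further along the path? 48% into the stretch of the path in which the bonds change, the electronic energy at B3LYP-D3(BJ)/def2-SVP in the gas phase stands at 2.5 kcal/mol above the minimum at the reactant end of the path; C9-N5 is 2.06 Å long (bond order 0.29), N7-C1 is 2.01 Å long (0.30).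

And what remains of C9-N5 and N7-C1 deeper into the stretch? 96% into that stretch the energy stands at -18.4 kcal/mol; C9-N5 is 2.54 Å long (bond order 0.05), N7-C1 is 2.47 Å long (0.06). The point at 96% of that stretch is not the path's end: its energy stands 13.2 kcal/mol above the minimum at the product end of the path. The whole step has a -31.6 kcal/mol reaction energy in electronic energy between the minima at the two ends of the path at B3LYP-D3(BJ)/def2-SVP in the gas phase.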